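`CO[B:4](OC)[CH2:3]/[CH:2]=[CH:1]\C.C[CH:8]=[O:9]`

What happens to the atoms of this step, and how far is its reaction energy corrected?

Begin with the ring of six reacting atoms, a boat at the saddle point, which runs through C1, C2, C3, B4, O9 and C8 and closes back on C1 in the reaction as drawn: `CO[B:4](OC)[CH2:3]/[CH:2]=[CH:1]\C.C[CH:8]=[O:9]>>CO[B:4](OC)[O:9][C@H:8](C)[C@@H:1](C)[CH:2]=[CH2:3]`.

As drawn, from left to right, this step is an allylboration of an aldehyde.

On the left stand two molecules. The first is a boronic ester: B4 holds two methoxy groups and is bonded to C3, a methylene carbon attached to C2. C1 carries a methyl group, and across the C1-C2 double bond that methyl group and C3 lie on the same side. The second molecule is acetaldehyde, with O9 doubly bonded to C8, which carries a methyl group.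

On the right stands one molecule, a borate ester. Two bonds form, C1-C8 and B4-O9, and one breaks, C3-B4. O9-C8 drops to a single bond. C1-C2 drops to a single bond as well, and C2-C3 rises to a double bond, which leaves C3 as a methylene end. C1 and C8, each with its methyl group, are now neighbouring stereocentres, with the configurations as drawn.

The class is one in which two molecules become one; the geometries, the harmonic frequencies and the energies all come from one level, B3LYP-D3(BJ)/def2-SVP in the gas phase; both reaction energies are differences between the separate, relaxed molecules of the two sides, product side less reactant side.

In electronic energy the reaction energy is -44.0 kcal/mol, with zero-point energy -40.0 kcal/mol: this step's correction comes to +4.0 kcal/mol.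

Every vibration keeps some energy even at absolute zero, its zero-point energy; two molecules end as one, so free motion has turned into further vibrations, and the product side holds more zero-point energy.

Taking every class together, over 22,029 computed steps in which two molecules become one, none larger than 28 non-hydrogen atoms, the median of the corrections is +4.5 kcal/mol and four in five fall between +3.4 kcal/mol and +5.6 kcal/mol; a step of an unknown class can go by this: add 4.5 kcal/mol to its electronic reaction energy, give or take 1.1 kcal/mol. That count is mostly of cycloadditions, though, and a whole class of any kind can lie outside its margin.

Set apart as this class, 98 counted steps show a median correction of +4.0 kcal/mol, with +3.3 kcal/mol to +4.6 kcal/mol for four in five; this step's own correction lies inside that range.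

On a further step of the class the estimate of the reaction energy with zero-point energy is its electronic reaction energy plus 4.0 kcal/mol, give or take 0.7 kcal/mol, as far as that range reaches from the median; it is the correction's spread that the margin measures: how accurate the reaction energy is at this level is another matter.

For this step the coarser estimate is -39.5 kcal/mol, the computed value -40.0 kcal/mol: 0.5 kcal/mol away, inside the coarser rule's margin of 1.1 kcal/mol.

With the class's median, -44.0 kcal/mol plus 4.0 kcal/mol, the estimate for this step, -40.0 kcal/mol, meets the computed value to the tenth; of the two the class's rule lands nearer.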